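`C[C:6]1([CH:5]=O)C[CH2:9]1`

C6 is the atom I look at. It sits in a three-membered ring and carries a methyl group and an aldehyde group: `C[C:6]1([CH:5]=O)C[CH2:9]1>>C[C@@H:6]1C[CH2:9][C:5]1=O`. C5 is the aldehyde carbon, and it holds H5 and the oxygen. C9 is a methylene end of the ring, bonded to C6. I read the other side next. C6 now holds the former H5, and C5 is a ketone carbon in a four-membered ring, bonded to C9. So I count the changes. C6-H5 forms and C9-C5 forms. C5-H5 breaks and C6-C9 breaks. That makes two bonds formed and two broken, and the reacting atoms form a ring of four atoms at the transition state.

Now for what one would expect from these structures. The forecaster reasoned that the ring bond C6-C9 would stretch first. The methyl and carbonyl groups on C6 should accommodate a partly open valence there. The new bonds C9-C5 and C6-H5 would make their progress only after the ring bond had largely gone. H5 was expected to move late and quickly, with C9 closing onto C5. That would give two stages through one saddle: ring opening, then ring closure with the hydrogen shift. The forecaster thought that carbon-carbon bond breaking would dominate the saddle. The barrier should be of the order of opening a three-membered ring alone, with some relief expected from the groups on C6. The saddle should sit midway, neither like the reactant nor like the product.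

I turn to the calculation. What follows is electronic energy at B3LYP-D3(BJ)/def2-SVP in the gas phase wherever nothing else is named, with each barrier counted from the minimum at the reactant end of the path. Bond orders are Wiberg bond orders in the IAO basis. I watch C6-C9 and C9-C5. At 50% of the stretch of the path in which the bonds change the electronic energy at B3LYP-D3(BJ)/def2-SVP in the gas phase is 62.9 kcal/mol above the minimum at the reactant end of the path, with C6-H5 at 2.09 Å (bond order 0.03), C9-C5 at 1.99 Å (0.35), C5-H5 at 1.13 Å (0.83), C6-C9 at 2.10 Å (0.47).

Where does the transition state lie? The transition state comes at 72% of the stretch of the path in which the bonds change. The blind forecast that the transition state would be central holds: the four forming and breaking bonds have made 46% of their change in bond order at the transition state, on average: by that measure (under 40% early, over 60% late) it is central; where it lies on the way, in per cent of the stretch, is another measure.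

Now H5: I watch C5-H5 and C6-H5. At 75% of the stretch of the path in which the bonds change the electronic energy at B3LYP-D3(BJ)/def2-SVP in the gas phase is 68.8 kcal/mol above the minimum at the reactant end of the path, with C6-H5 at 1.84 Å (bond order 0.20), C9-C5 at 1.71 Å (0.71), C5-H5 at 1.19 Å (0.66), C6-C9 at 2.13 Å (0.17). At 75% of that stretch the path is not yet at its end: the energy there lies 73.8 kcal/mol above the minimum at the product end of the path. Then comes a -5.0 kcal/mol reaction energy in electronic energy between the minima at the two ends of the path at B3LYP-D3(BJ)/def2-SVP in the gas phase.

Do the bonds change together or one after the other? Along the path C6-C9 changes before C6-H5, and along the path C5-H5 lags behind C9-C5. For the two carbon-carbon bonds, C6-C9 reaches half of its change at 50% of the stretch of the path in which the bonds change, and C9-C5 reaches half of its change at 61% of that stretch. On the sequence of those two, the blind forecast that C6-C9 would change before C9-C5 along the path has the numbers leaning for it: they put C6-C9 ahead, though not by enough on every measure for a firm call. The forecast that the path would run in two stages does not hold: along the path the bonds change in one stage.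

How high is the climb? The calculation gives a barrier in electronic energy above the minimum at the reactant end of the path at ωB97M-V/def2-TZVP//B3LYP-D3(BJ)/def2-SVP in the gas phase that comes to 71.0 kcal/mol. Beside it stands a barrier in electronic energy above the minimum at the reactant end of the path at B3LYP-D3(BJ)/def2-SVP in the gas phase that comes to 69.1 kcal/mol. The blind forecast of 52.0 kcal/mol for the barrier in electronic energy above the minimum at the reactant end of the path at B3LYP-D3(BJ)/def2-SVP in the gas phase came out 17.1 kcal/mol too low.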